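How do `O=[C:4]=[CH:3]Br` and `CCOC[CH:8]=[O:7]` join up to give a four-membered ring, and how high is the barrier on the way?

Let us start with what the drawings tell us. In the ketene, C3 carries the bromine and one hydrogen and is double-bonded to C4, and C4 carries the terminal oxygen. In the aldehyde, O7 is double-bonded to C8, and C8 carries one hydrogen and a methylene group that leads on to the ethoxy group. The product, `CCOC[C@@H:8]1[O:7][C:4](=O)[C@H:3]1Br`, is drawn with a four-membered ring. Its ring atoms are C3, C4, O7 and C8, with the bromine still on C3 and the side chain still on C8. So C3-C8 is a new bond and C4-O7 is a new bond, while C3-C4 drops to a single bond and C8-O7 drops to a single bond.

From these structures alone, the forecaster reasoned that C4 should be a strong electrophile. The forecaster thought that the bromine on C3 would make C4 an even better acceptor. It expected the lone pair of O7 to reach toward C4 first, since it took the aldehyde oxygen to be the most nucleophilic site on that partner, a ranking that is probably mistaken, as an ether oxygen is usually the better lone-pair donor. The forecaster reasoned that C3 would swing in to bond with C8 only after that contact was advanced. The C3-C8 bond would then form mostly past the saddle point. The forecaster concluded that a single barrier would cover a path running in two stages. It judged that the transition state would sit in the middle of the path, with one contact partly made and the other barely started. The forecaster also reasoned that a neutral carbonyl oxygen should be a modest nucleophile and that charge separation should be costly.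

Now let us walk along the path as the calculation has it. What follows is electronic energy at B3LYP-D3(BJ)/def2-SVP in the gas phase wherever nothing else is named, with each barrier counted from the complex of the two partners. Bond orders are Wiberg bond orders in the IAO basis. The atoms to keep your eye on are the two pairs that end up bonded, C3 with C8 and C4 with O7. At 1% of the stretch of the path in which the bonds change the electronic energy at B3LYP-D3(BJ)/def2-SVP in the gas phase is 10.3 kcal/mol above the complex of the two partners, with C3-C8 at 2.67 Å (bond order 0.04), C4-O7 at 2.30 Å (0.07).

Where, then, is the top of the climb? The transition state lies at 31% of the stretch of the path in which the bonds change. The blind forecast that the transition state would be central does not hold: judged by how far the bond changes have come, the transition state is early.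

How high is that top? The climb comes out as a barrier of 20.3 kcal/mol in electronic energy above the complex of the two partners at B3LYP-D3(BJ)/def2-SVP in the gas phase. Right beside it stands a barrier of 22.3 kcal/mol in electronic energy above the complex of the two partners at ωB97M-V/def2-TZVP//B3LYP-D3(BJ)/def2-SVP in the gas phase. As for the height, the blind forecast of 27.0 kcal/mol for the barrier in electronic energy above the complex of the two partners at B3LYP-D3(BJ)/def2-SVP in the gas phase came out 6.7 kcal/mol too high.

What about the shape of the whole path? The blind forecast that the path would run in two stages does not hold: the path has a single stage.

Now look at each new bond by itself. C4-O7 reaches half of its change at 35% of the stretch of the path in which the bonds change. C3-C8 reaches half of its change at 43% of that stretch. On the matter of sequence, the blind forecast that C4-O7 would change before C3-C8 along the path has the numbers leaning its way: they put C4-O7 ahead, though not by enough on every measure for a firm call.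

That leaves the product end of the stretch, and the same two pairs of atoms. At 98% of the stretch of the path in which the bonds change the electronic energy at B3LYP-D3(BJ)/def2-SVP in the gas phase is 13.6 kcal/mol below the complex of the two partners, with C3-C8 at 1.61 Å (bond order 0.94), C4-O7 at 1.38 Å (0.98).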